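`C=C[N:9]=[N+:2]=[N-:5].c1cc(C[C:8]#[CH:1])co1>>C=C[n:9]1[n:2][n:5][cH:1][c:8]1Cc1ccoc1`

`C=C[N:9]=[N+:2]=[N-:5].FC(F)(F)C[C:8]#[CH:1]>>C=C[n:9]1[n:2][n:5][cH:1][c:8]1CC(F)(F)F`

The two reactions drawn here belong to one class: read from left to right, each is a 1,3-dipolar cycloaddition of an azide to an alkyne.

The 3-furyl member and the trifluoromethyl member share one partner, an azide that carries a vinyl group on N9. Its three nitrogen atoms form an open chain, N9, N2, N5, with a formal positive charge on the central N2 and a formal negative charge on the terminal N5. The other partner is in each case a terminal alkyne: C1 bears the hydrogen atom, C8 is joined to C1 by the triple bond, and C8 also carries a methylene carbon. In both reactions, two new bonds are drawn, and they are the same two: N9-C8 forms and N5-C1 forms. No bond is drawn as breaking. The one group that is changed stands on the methylene carbon: a furan ring attached through its position three in the 3-furyl member, a trifluoromethyl group in the trifluoromethyl member. This group sits on no reacting atom; the methylene carbon lies between it and C8. Each product is a triazole, a five-membered ring with three adjacent nitrogen atoms. The vinyl group stays on N9, and the methylene carbon, with its group, stays on C8, the neighbouring ring atom.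

A barrier means, for both members, the height above the separated molecules; both media are asked on one set of geometries, optimised in the gas phase; the barriers are told in electronic energy, all of them at B3LYP-D3(BJ)/def2-SVP; no lower barrier is named where the two lie within 1.0 kcal/mol.

In the gas phase one finds a barrier of 12.4 kcal/mol for the 3-furyl member and of 13.9 kcal/mol for the trifluoromethyl member; the gap is 1.5 kcal/mol, and the lower barrier is the 3-furyl member's.

The 3-furyl member's barrier stands at 14.2 kcal/mol and the trifluoromethyl member's at 15.3 kcal/mol in a conductor-like polarizable continuum model of acetonitrile: the 3-furyl member has the lower one, by 1.1 kcal/mol.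

Set against the gas phase, the conductor-like model of acetonitrile moves the 3-furyl member's barrier by +1.8 kcal/mol and the trifluoromethyl member's by +1.4 kcal/mol: the gap (the trifluoromethyl member's barrier less the 3-furyl member's) goes from +1.5 kcal/mol to +1.1 kcal/mol and so moves by 0.4 kcal/mol.

Across 420 counted pairs of 327 reactions in this class, by size, the median move is 2.0 kcal/mol for a barrier and 0.3 kcal/mol for a gap, and eight gaps of ten move by 0.8 kcal/mol or less; the order that is called in the gas phase, in 226 pairs, stands in the conductor-like model of acetonitrile in 185, is turned round in none and is too close to call in 41; the count holds this pair too.

With a further pair of the class in view, the gap in the gas phase carries over to the conductor-like model of acetonitrile as it is, within 0.8 kcal/mol in eight cases of ten; against a gap's 0.3 kcal/mol, a barrier's own median move is 2.0 kcal/mol: twice as much or more; these numbers are on the change of medium alone, not on how true the continuum model is.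

Here the gap moves by 0.4 kcal/mol and so lies within the 0.8 kcal/mol that eight of ten keep; and the order stands: the lower barrier is the 3-furyl member's in the gas phase and in the conductor-like model of acetonitrile.

How often such an estimate holds was counted on some computed cases of the class; for further cases it may hold less often.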